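Start with the groups that sit on the reacting atoms, as drawn in `C[N-:3][N+:8]#[C:5]C(F)(F)F.C/[CH:6]=[CH:7]/[N+](=O)[O-]>>C[N:3]1[N:8]=[C:5](C(F)(F)F)[C@@H:6](C)[C@@H:7]1[N+](=O)[O-]`. As drawn, from left to right, this step is a 1,3-dipolar cycloaddition of a nitrile imine to an alkene.

The left-hand partner, `C[N-:3][N+:8]#[C:5]C(F)(F)F`, offers a chain of three reacting atoms. N3, at one end, carries a methyl group and the formal negative charge. N8, in the middle, carries the formal positive charge and has no substituent of its own. It is joined by a triple bond to C5, the other end of the chain, and C5 carries a trifluoromethyl group. The right-hand partner, `C/[CH:6]=[CH:7]/[N+](=O)[O-]`, is an alkene whose double bond joins C6 and C7. C6 carries a methyl group and one hydrogen, C7 carries a nitro group and one hydrogen, and the methyl and nitro groups stand trans across the double bond as drawn.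

The ends pair off crosswise: C5, with its trifluoromethyl group, meets the methyl-bearing C6, and N3, with its methyl group, meets the nitro-bearing C7. Two bonds form, C5-C6 and N3-C7. C6-C7 drops to a single bond. The bonds to the fluorines, the atoms of the nitro group and both methyl groups stay as they are in the drawing.

The product, `C[C@@H:6]1[C:5](C(F)(F)F)=[N:8][N:3](C)[C@H:7]1[N+](=O)[O-]`, holds a new five-membered ring of two nitrogens and three carbons. The carbon-nitrogen triple bond of the left-hand partner is now a double bond inside that ring, and the formal charges on N3 and N8 are gone. C6 and C7 are now stereocentres, each with its hydrogen and its original group.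

Gas phase, electronic energies, barriers from the complex of the two partners; the geometries come from B3LYP-D3(BJ)/def2-SVP. From the separated molecules this step's barrier at B3LYP-D3(BJ)/def2-SVP reads -4.0 kcal/mol: the minus sign means that the saddle point lies below them; they first bind to a complex 9.9 kcal/mol below them, and from that complex the barriers here are counted. One caution: in a basis of this size each partner borrows the other's basis functions once the two are close, which lowers the complex and the transition state by a few kcal/mol against the separated molecules (basis-set superposition). From B3LYP-D3(BJ)/def2-SVP to B3LYP-D3(BJ)/def2-TZVP this step's barrier goes from 5.9 kcal/mol to 7.4 kcal/mol: by +1.5 kcal/mol. Among the 285 steps of its class computed alike the median move is +0.7 kcal/mol; between +0.1 kcal/mol and +1.5 kcal/mol lie eight of ten: this step lies at the upper edge of that span. For a next step of this class computed alike: add the class's median to the barrier at B3LYP-D3(BJ)/def2-SVP and allow for 0.8 kcal/mol: in eight of ten or more of these steps the sum lay that near the barrier at B3LYP-D3(BJ)/def2-TZVP. On this step itself 5.9 kcal/mol with the median added gives 6.6 kcal/mol, 0.8 kcal/mol from the 7.4 kcal/mol at B3LYP-D3(BJ)/def2-TZVP: within that allowance; without the median added the miss is 1.5 kcal/mol; this step is itself among the 285 steps counted.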